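`CCC[n:8]1[n:2][n:6][c:5](-c2ccccc2)[n:4]1`

A propyl group sits on N8 and a phenyl group on C5 of the ring in `CCC[n:8]1[n:2][n:6][c:5](-c2ccccc2)[n:4]1`, and the step as a whole is drawn as `CCC[n:8]1[n:2][n:6][c:5](-c2ccccc2)[n:4]1>>CCC[N-:8][N+:4]#[C:5]c1ccccc1.[N:2]#[N:6]`. As drawn, from left to right, this step is a loss of dinitrogen from a 2,5-disubstituted tetrazole to a nitrile imine.

The propyl group is an unbranched chain of three carbons, joined to N8 through its methylene end. The phenyl group is joined to C5 through one of its ring carbons. N2, N6 and N4 bear no group at all. The tetrazole is a five-membered ring of four nitrogens and one carbon. Going round it from the substituted nitrogen, the sequence runs N8, N2, N6, C5, N4 and back to N8. The two substituted ring atoms are separated on one side by N2 and N6, and on the other side by N4 alone.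

Two bonds break: C5-N6 and N8-N2. They are the two ring bonds that tie the pair N2 and N6 to the remainder of the ring, and with both gone that pair departs as `[N:2]#[N:6]`. The drawn step makes no bond between atoms that were unconnected in the reactant. N2-N6 is the ring link between the departing atoms, and in the product it is drawn as the triple bond of dinitrogen. C5-N4 is a ring link in the reactant, and in the other product it is drawn as a triple bond, with the phenyl group on its carbon end.

What remains of the ring is an open chain of three atoms, N8, N4 and C5, capped at one end by the propyl group and at the other by the phenyl group: `CCC[N-:8][N+:4]#[C:5]c1ccccc1`. The reactant is drawn with no formal charges. The open product is drawn with a negative formal charge on N8 and a positive formal charge on N4, and dinitrogen carries none. The propyl and phenyl groups stay on the atoms that bore them in the reactant, and one molecule gives two. The atoms whose bonding changes are N8, N2, N6, C5 and N4, the five atoms of the tetrazole ring.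

Counted from the minimum at the reactant end of the path, the energies are electronic, at B3LYP-D3(BJ)/def2-SVP in the gas phase; how far a bond has come is measured by the share made of its change in Wiberg bond order from end to end of the path. The barrier comes to 44.3 kcal/mol, the reaction energy to +25.6 kcal/mol. At the saddle point C5-N6 measures 1.83 Å (bond order 0.50) and N8-N2 measures 2.16 Å (bond order 0.33). There the two breaking bonds have come 69% of their way on the mean; in its class, 74 steps computed alike, the median is 68% and eight of ten lie between 67% and 71%: this step lies inside that span. Cut in two at their median reaction energy, +20.4 kcal/mol, these steps part so: the less uphill half has its saddle points at a median of 68%, the other half at 69%: in this class the two halves do not part clearly; this step is of the more uphill half. Three classes computed alike, in the order of their median reaction energies, each with that median and with the median of how far the bonds have come at its saddle points: 67 steps of the kind a diimide reduction of an alkyne: -89.5 kcal/mol, 15%; 36 steps of the kind a transfer of two hydrogens from an amine borane to an imine: -19.1 kcal/mol, 38%; this step's own class, 74 steps: +20.4 kcal/mol, 68%.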